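Start with the drawing alone, and trust nothing else yet: `Br[C:7]([CH:2]=[CH2:8])=[CH2:3].Fc1ccc(C[CH:9]=[O:1])cc1>>Fc1ccc(C[C@H:9]2[CH2:8][CH:2]=[C:7](Br)[CH2:3][O:1]2)cc1`. Bromine sits on C7, which is bonded to C2 and C3. C2 carries a hydrogen, and C3 and C8 are methylene ends. The aldehyde carbon C9 carries a hydrogen and a methylene group that leads to the fluorinated benzene ring, and O1 is the aldehyde oxygen. The step drawn here, read from left to right, is a hetero-Diels-Alder reaction of a diene with a heterodienophile.

What must change? C8-C9 forms and C3-O1 forms, closing a six-membered ring in the product. C2-C7 rises to a double bond, while C8-C2, C7-C3 and C9-O1 each drop to a single bond. At the saddle point the reacting atoms form a ring of six atoms, and the shape is endo. That saddle point and the minima on both sides were optimised at B3LYP-D3(BJ)/def2-SVP, and every other level here is a single point on those geometries.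

Two things remain open. How high is the barrier? And how much of any such number belongs to the level at which it is taken?

Before any number: what follows is electronic energy at B3LYP-D3(BJ)/def2-SVP in the gas phase, with each barrier counted from the separated molecules, wherever nothing else is named. The starting value is a barrier that comes to 17.8 kcal/mol above the separated molecules, in electronic energy at B3LYP-D3(BJ)/def2-SVP in the gas phase. The next level brings a barrier that comes to 21.2 kcal/mol above the separated molecules, in electronic energy at M06-2X/6-31G(d)//B3LYP-D3(BJ)/def2-SVP in the gas phase. Changing the basis set on that functional brings a barrier that comes to 25.5 kcal/mol above the separated molecules, in electronic energy at M06-2X/def2-TZVP//B3LYP-D3(BJ)/def2-SVP in the gas phase. Another functional, on the basis set of the optimisation, brings a barrier that comes to 21.3 kcal/mol above the separated molecules, in electronic energy at ωB97X-D/def2-SVP//B3LYP-D3(BJ)/def2-SVP in the gas phase. Changing the basis set once more brings a barrier that comes to 25.9 kcal/mol above the separated molecules, in electronic energy at ωB97X-D/def2-TZVP//B3LYP-D3(BJ)/def2-SVP in the gas phase.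

What about the product side? The level of the optimisation assigns a -29.6 kcal/mol reaction energy between the separate, relaxed molecules of the two sides, in electronic energy at B3LYP-D3(BJ)/def2-SVP in the gas phase. The next level assigns a -35.8 kcal/mol reaction energy between the separate, relaxed molecules of the two sides, in electronic energy at M06-2X/6-31G(d)//B3LYP-D3(BJ)/def2-SVP in the gas phase. Its partner in the same functional assigns a -29.9 kcal/mol reaction energy between the separate, relaxed molecules of the two sides, in electronic energy at M06-2X/def2-TZVP//B3LYP-D3(BJ)/def2-SVP in the gas phase. The other functional, on the basis set of the optimisation, assigns a -35.3 kcal/mol reaction energy between the separate, relaxed molecules of the two sides, in electronic energy at ωB97X-D/def2-SVP//B3LYP-D3(BJ)/def2-SVP in the gas phase. The remaining level assigns a -28.6 kcal/mol reaction energy between the separate, relaxed molecules of the two sides, in electronic energy at ωB97X-D/def2-TZVP//B3LYP-D3(BJ)/def2-SVP in the gas phase.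

How far does each barrier stand from the one at the level of the geometry? Taking the levels in the same order, with B3LYP-D3(BJ)/def2-SVP as the reference, M06-2X/6-31G(d)//B3LYP-D3(BJ)/def2-SVP gives a barrier, counted from the separated molecules, that is 3.4 kcal/mol higher, in electronic energy in the gas phase. Next, with B3LYP-D3(BJ)/def2-SVP as the reference, M06-2X/def2-TZVP//B3LYP-D3(BJ)/def2-SVP gives a barrier, counted from the separated molecules, that is 7.7 kcal/mol higher, in electronic energy in the gas phase. Then, with B3LYP-D3(BJ)/def2-SVP as the reference, ωB97X-D/def2-SVP//B3LYP-D3(BJ)/def2-SVP gives a barrier, counted from the separated molecules, that is 3.5 kcal/mol higher, in electronic energy in the gas phase. Finally, with B3LYP-D3(BJ)/def2-SVP as the reference, ωB97X-D/def2-TZVP//B3LYP-D3(BJ)/def2-SVP gives a barrier, counted from the separated molecules, that is 8.1 kcal/mol higher, in electronic energy in the gas phase.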